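At the reactant end of the path every bond is still as drawn on the left of the reaction `N#CCC[C:3](CCC#N)=[O+:9][O-:1].FC(F)C[OH:6]>>N#CCC[C:3](CCC#N)([O:9][OH:1])[O:6]CC(F)F`. The step drawn here, read from left to right, is an addition of the O-H bond of a single water or alcohol molecule across a carbonyl oxide, computed in the gas phase. The carbonyl oxide is `N#CCC[C:3](CCC#N)=[O+:9][O-:1]`: C3 carries two identical chains, each of two methylene groups ending in a cyano group, and a double bond to O9. O9 bears the positive formal charge and is joined to O1, which bears the negative one. The alcohol is `FC(F)C[OH:6]`: O6 holds H6 on one side and, on the other, a methylene group attached to a carbon with two fluorine atoms.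

The product `N#CCC[C:3](CCC#N)([O:9][OH:1])[O:6]CC(F)F` tells which bonds must change. C3 there holds four single bonds: to the two chains, to O6 and to O9. Two new bonds form, C3-O6 and O1-H6, and one breaks, O6-H6. C3-O9 drops to a single bond, and both formal charges are gone. H6 thus moves from O6 to O1, and O6 ends on C3. The two atoms that receive these parts of the alcohol, C3 and O1, are separated by O9. Three bonds, C3-O6, O1-H6 and O6-H6, are followed along the path. Unless something else is named, an energy here is an electronic energy at B3LYP-D3(BJ)/def2-SVP in the gas phase and a barrier is counted from the complex of the two partners. Bond orders are Wiberg bond orders in the IAO basis. The path runs in one stage.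

Where on the path does the transition state lie? The transition state lies at 30% of the stretch of the path in which the bonds change. How high does it stand? The calculation finds a barrier of 12.0 kcal/mol at B3LYP-D3(BJ)/def2-SVP in the gas phase, in electronic energy, above the complex of the two partners. Beside it stands a barrier of 11.6 kcal/mol at ωB97M-V/def2-TZVP//B3LYP-D3(BJ)/def2-SVP in the gas phase, in electronic energy, above the complex of the two partners. How far have the three bonds changed in bond order at that saddle point? The three forming and breaking bonds have made 32% of their change in bond order at the transition state, on average: by that measure (under 40% early, over 60% late) it is early; where it lies on the way, in per cent of the stretch, is another measure. Do O1-H6 and O6-H6 change one after the other, or together? Along the path O1-H6 and O6-H6 change together. Has C3-O6 or O6-H6 come further at the transition state? C3-O6 and O6-H6 are about equally far along at the transition state.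

The next place to look is at H6 and its two oxygen neighbours, O1 and O6. Once 51% of the stretch of the path in which the bonds change lies behind, the electronic energy at B3LYP-D3(BJ)/def2-SVP in the gas phase has come to 3.1 kcal/mol above the complex of the two partners; C3-O6 measures 1.88 Å (bond order 0.60), O1-H6 measures 1.01 Å (0.69), O6-H6 measures 1.55 Å (0.18). C3-O6 is the bond to read at the next point. Once 95% of that stretch lies behind, the energy has come to -15.8 kcal/mol; C3-O6 measures 1.46 Å (bond order 0.90), O1-H6 measures 0.98 Å (0.81), O6-H6 measures 1.91 Å (0.05). The path goes on beyond the point at 95% of that stretch: the energy there is still 3.1 kcal/mol above the minimum at the product end of the path. The step as drawn has a -18.9 kcal/mol reaction energy at B3LYP-D3(BJ)/def2-SVP in the gas phase, in electronic energy, between the minima at the two ends of the path.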